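`N#CC[C:6]1=[CH:4][CH2:3][S:8](=O)(=O)[C@@H:2]1c1ccccc1`

A phenyl group on C2 and a cyanomethyl group on C6 are the substituents to note in the reaction as drawn, `N#CC[C:6]1=[CH:4][CH2:3][S:8](=O)(=O)[C@@H:2]1c1ccccc1>>N#CC/[C:6]([CH:4]=[CH2:3])=[CH:2]\c1ccccc1.O=[S:8]=O`. As drawn, from left to right, this step is a cheletropic loss of sulfur dioxide from a 3-sulfolene to a diene. The reactant `N#CC[C:6]1=[CH:4][CH2:3][S:8](=O)(=O)[C@@H:2]1c1ccccc1` is a ring of five atoms, running S8, C2, C6, C4, C3 and back to S8. S8 carries two oxygen atoms, each drawn with a double bond, and its two remaining bonds go to carbon: C2 on one side, C3 on the other. C2 is a stereocentre; it bears one hydrogen and the phenyl group, and it is bonded to both S8 and C6. C3 is a ring methylene carbon between S8 and C4, with two hydrogens. The one carbon-carbon double bond of the ring joins C6 and C4. C6 bears the cyanomethyl group, whose methylene carbon links the ring to the cyano group, and C4 bears one hydrogen. In this step two bonds break, both of them to sulfur: C3-S8 breaks and C2-S8 breaks. S8 departs with its two oxygen atoms as `O=S=O`. Within the carbon chain, C3-C4 rises to a double bond, C6-C2 rises to a double bond, and C4-C6 drops to a single bond. The open-chain product `[CH2:3]=[CH:4]/[C:6](=[CH:2]/c1ccccc1)CC#N` is a diene with a terminal methylene at C3, and its new C6-C2 double bond is drawn with the phenyl group on the same side as the cyanomethyl group. The geometries come from B3LYP-D3(BJ)/def2-SVP; the barriers, electronic energies in the gas phase, count from the reactant at its lowest located minimum. From B3LYP/def2-SVP to B3LYP-D3(BJ)/def2-SVP this step's barrier goes from 18.4 kcal/mol to 19.1 kcal/mol: by +0.7 kcal/mol. Over 477 steps of the class, computed alike, that change has a median of 0.0 kcal/mol; its middle eight tenths run from -1.0 kcal/mol to +1.1 kcal/mol: this step lies inside that span. A small median move, 0.0 kcal/mol: on a next step of this class computed alike allow for 1.1 kcal/mol around the barrier at B3LYP/def2-SVP with the median added: so near the sum came to the barrier at B3LYP-D3(BJ)/def2-SVP in eight of ten or more of these steps. Held against this step: the sum, 18.4 kcal/mol, lies 0.7 kcal/mol from the barrier at B3LYP-D3(BJ)/def2-SVP, 19.1 kcal/mol: inside the allowance. This step's barrier is better taken from ωB97M-V/def2-TZVP, which on the same geometries gives 32.6 kcal/mol.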